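Reading `COC(=O)[c:1]1oc(=O)[cH:8][cH:3][cH:6]1.C[C:7]#[CH:2]>>COC(=O)[C@:1]12OC(=O)[C@H:8]([CH:3]=[CH:6]1)[CH:2]=[C:7]2C`, the bonds to make are C8-C2 and C1-C7, and no bond has to break outright. The step drawn here, read from left to right, is a Diels-Alder reaction of a 2-pyrone with an alkyne.

The pyrone `COC(=O)[c:1]1[cH:6][cH:3][cH:8]c(=O)o1` is a six-membered ring of five carbons and one oxygen. Going round it from the ring oxygen, the atoms are the carbonyl carbon, C8, C3, C6 and C1, and then the oxygen again. C1 carries the methyl ester group and has no hydrogen, while C8, C3 and C6 carry one hydrogen each. The four carbons C1, C6, C3 and C8 make up the diene. Drawn with localised bonds, its double bonds are C1-C6 and C3-C8, and C3-C6 is the single bond that links them. The ring oxygen stands on C1 and the carbonyl carbon stands on C8, so the lactone unit joins the two ends of the diene.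

The partner `[CH:2]#[C:7]C` is propyne, an alkyne of three carbons. C2 is its terminal carbon and carries a hydrogen. C7 is its inner alkyne carbon and carries the methyl group.

The pairing as drawn joins C2 to C8 and C7 to C1. The hydrogen-bearing end of the alkyne meets the pyrone carbon beside the carbonyl, and the methyl-bearing end meets the carbon with the ester group. Within the diene, C8-C3 drops to a single bond, C6-C1 drops to a single bond, and C3-C6 rises to a double bond. The triple bond C2-C7 becomes a double bond. The ester group and the lactone carbonyl take part in none of these changes.

In the product `COC(=O)[C@:1]12[CH:6]=[CH:3][C@H:8]([CH:2]=[C:7]1C)C(=O)O2`, C1 and C8 are bridgehead carbons linked by three bridges of two atoms each: C6 and C3 with their double bond, C7 and C2 with theirs, and the oxygen with the carbonyl carbon. C1 now bears the ester group, the oxygen, C6 and C7, and C8 bears its hydrogen, the carbonyl carbon, C3 and C2.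

B3LYP-D3(BJ)/def2-SVP for energies, geometries and harmonic frequencies alike, ideal gases at 298.15 K and 1 atm each; in this class two molecules meet at the saddle point, and barriers count from the separated molecules. The Gibbs free energy of activation is the electronic barrier plus the changes in zero-point energy and thermal enthalpy, plus the entropy term, which is minus the temperature times the change in entropy. In electronic energy 18.3 kcal/mol, in free energy 31.9 kcal/mol: this reaction's correction comes to +13.6 kcal/mol. By itself the entropy term is +13.2 kcal/mol: two molecules that moved freely are one unit at the saddle point, and that motion is now vibration. Four in five of 157 counted reactions of the class show a correction from +12.4 kcal/mol to +14.8 kcal/mol, median +13.5 kcal/mol; here it lies inside that range. Among these reactions a correction of +13.5 kcal/mol brought the electronic barrier to the one in free energy, within a margin of 1.3 kcal/mol, in at least four cases in five. Here: 31.8 kcal/mol by the sum, 31.9 kcal/mol by the calculation: 0.1 kcal/mol apart, inside the margin.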